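The question: what changes in the ring closure of `C=C[C+](C=C)c1ccoc1` when its 3-furyl group is replaced by the bromo group of `C=C[C+](Br)C=C`?

The two cations are drawn with the formal positive charge on the central carbon of a five-carbon chain, and the varied group sits on that central carbon. The 3-furyl group brings a five-membered oxygen ring to this position, and the bromo group brings one halogen atom. The step in the 3-furyl member is `c1cc([C+]([CH:6]=[CH2:8])[CH:3]=[CH2:4])co1>>c1cc(C2=[CH:3][CH2:4][CH2:8][CH+:6]2)co1`, and the bromo member has the same labels. C8-C4 forms. C3-C4 drops to a single bond, C8-C6 drops to a single bond, and the bond from the central carbon to C3 rises to a double bond. The central carbon neither gains nor loses a σ bond. It is joined directly to C3 and C6 and stands two bonds away from C4 and C8, the two methylene ends that join. The varied group itself stands further off from the new bond, and it takes part in none of the bonds that change. The product as drawn holds a five-membered ring that carries the varied group.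

Four things are open. How high is the barrier in each member? How far has the new bond come at each transition state? What charge sits on the two joining atoms? Where does each step end?

The level is ωB97M-V/def2-TZVP//B3LYP-D3(BJ)/def2-SVP in the gas phase and the energies are given in electronic energy, unless something else is named; a barrier is counted from the reactant at its lowest located minimum. In the calculation, going from the 3-furyl member to the bromo member lowers the barrier in electronic energy above the reactant at its lowest located minimum at ωB97M-V/def2-TZVP//B3LYP-D3(BJ)/def2-SVP in the gas phase by 3.6 kcal/mol, from 14.3 kcal/mol to 10.7 kcal/mol.

Now to the two transition states. By bond order is meant the Wiberg bond order in the IAO basis, by charge the IAO charge, at B3LYP-D3(BJ)/def2-SVP. The bond to take up is the one that forms, C8-C4. Here the calculation finds that C8-C4 has made 41% of its change in bond order at the transition state of the 3-furyl member, and C8-C4 has made 36% of its change in bond order at the transition state of the bromo member. As for the position of each saddle point, the transition state of the 3-furyl member is central, while the transition state of the bromo member is early.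

What charge sits on the joining atoms? The 3-furyl structure has -0.18 e on C8 at the transition state of the 3-furyl member, and the bromo structure has -0.16 e on C8 at the transition state of the bromo member. At the partner atom of the new bond, the charge on C4 at the transition state of the 3-furyl member, -0.18 e, and that at the transition state of the bromo member, -0.16 e, are about the same.

Next comes the end of the step, the ring-closed cation of each member. For this end point, the reaction energy in electronic energy between the separate, relaxed molecules of the two sides at ωB97M-V/def2-TZVP//B3LYP-D3(BJ)/def2-SVP in the gas phase for the 3-furyl member, -10.6 kcal/mol, is higher than that for the bromo member, -16.9 kcal/mol.

How far does the difference in barrier hang on the method? With the energies of the geometry optimisation, the barrier in electronic energy above the reactant at its lowest located minimum at B3LYP-D3(BJ)/def2-SVP in the gas phase for the 3-furyl member, 16.1 kcal/mol, is higher than that for the bromo member, 14.1 kcal/mol.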